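Look at the two structures with me, and begin where the forecaster began. The reactant is `N[c:1]1[cH:2]o[c:7](O)[n:5]1`, a five-membered ring with an amino group on C1 and a hydroxyl group on C7. The product is `N[C:1]1=[N:5][C:7]2(O)O[CH:2]12`. What has to happen between them? C7 and C2 are the two carbons on either side of the ring oxygen, and C7-C2 forms. That new bond closes a three-membered ring of C7, C2 and the oxygen, and it leaves C1, N5, C7 and C2 as a four-membered ring fused to it.

The forecaster reasoned that the five-membered ring gives up its cyclic stabilisation and receives only two small fused rings in return. To the forecaster this was a poor trade, so it expected the step to cost a great deal of energy and the barrier to be large. What about the two substituents? The forecaster thought that the amino group on C1 and the hydroxyl group on C7 would help the product somewhat. It judged that this help would not make up for what the ring gives away. From there it turned to the place of the saddle point on the path. The forecaster assumed that the reverse ring opening should be easy, and it inferred that the transition state should therefore lie close to the product. A saddle point of that kind, it argued, should have the carbon-carbon contact already drawn in a good way toward its final length. Its guess for the distance would then follow from that position between the two ends.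

Now to the calculation, and geometry comes before energy. The reacting atoms C2 and C7 form a ring of three atoms with the bridging oxygen at the saddle point, and the vibration that carries the molecule across it has a single imaginary frequency of 641i cm-1. How close have the two carbons come? The optimised saddle point has C7-C2 at 1.75 Å at the transition state, and the path ends with C7-C2 at 1.46 Å at the product end of the path. On that distance, the blind forecast of 1.78 Å for C7-C2 at the transition state came out 0.03 Å too long, which counts as a hit.

A length alone does not tell you how much of a bond is there, and for that you need a convention: by bond order is meant the Wiberg bond order in the IAO basis, by charge the IAO charge, at B3LYP-D3(BJ)/def2-SVP. With that settled, the saddle point shows C7-C2 with a bond order of 0.46 at the transition state, and C7-C2 has made 45% of its change in bond order. Around the ring you find C1-C2 with a bond order of 1.10, C1-N5 with a bond order of 1.38 and C7-N5 with a bond order of 1.03. Where on the path does that put the saddle point? The blind forecast that the transition state would be late does not hold: the saddle point is central. As to the course of the path itself, the path has a single stage.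

The energies remain, and they need their convention too: what follows is electronic energy at ωB97M-V/def2-TZVP on geometries from B3LYP-D3(BJ)/def2-SVP in the gas phase wherever nothing else is named, with each barrier counted from the minimum at the reactant end of the path. Take the two ends of the path to begin with. The calculation arrives at a reaction energy in electronic energy between the minima at the two ends of the path at ωB97M-V/def2-TZVP//B3LYP-D3(BJ)/def2-SVP in the gas phase that comes to 59.3 kcal/mol. And how high is the climb to the saddle point? The geometry level itself yields a barrier of 76.9 kcal/mol in electronic energy above the minimum at the reactant end of the path at B3LYP-D3(BJ)/def2-SVP in the gas phase. A second functional on the same geometries returns a barrier of 73.7 kcal/mol in electronic energy above the minimum at the reactant end of the path at M06-2X/def2-TZVP//B3LYP-D3(BJ)/def2-SVP in the gas phase. The third value is a barrier of 73.2 kcal/mol in electronic energy above the minimum at the reactant end of the path at ωB97M-V/def2-TZVP//B3LYP-D3(BJ)/def2-SVP in the gas phase. For the height of that climb, the blind forecast of 62.0 kcal/mol for the barrier in electronic energy above the minimum at the reactant end of the path at ωB97M-V/def2-TZVP//B3LYP-D3(BJ)/def2-SVP in the gas phase came out 11.2 kcal/mol too low.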